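`N#CC/[CH:8]=[CH:2]/[CH2:3][B:4](Cl)Cl>>N#CC[C@H:8]([CH:2]=[CH2:3])[B:4](Cl)Cl`

`Cl[B:4](Cl)[CH2:3]/[CH:2]=[CH:8]/c1ccco1>>Cl[B:4](Cl)[C@@H:8](c1ccco1)[CH:2]=[CH2:3]`

Each of the two reactions drawn here, read from left to right, is a 1,3-borotropic shift of an allylboron compound.

The cyanomethyl member and the 2-furyl member share the same working part: a three-carbon allyl chain, C3, C2 and C8, with a boron atom, B4, on the methylene end C3. In each starting molecule, C3 and C2 are joined by a single bond and C2 and C8 by a double bond. B4 carries two chlorine atoms and keeps both of them from start to finish. For the cyanomethyl member and the 2-furyl member alike, the B4-C8 bond forms and the B4-C3 bond breaks. In the same step, C3-C2 rises to a double bond and C2-C8 drops to a single bond.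

The one group that is changed sits on C8, the atom that takes up the boron. In the cyanomethyl member it is a methylene carrying a cyano group. In the 2-furyl member it is a furan ring, joined to C8 through the ring carbon next to the oxygen. That ring has five atoms, one of them oxygen. In each product, C8 holds the boron, one hydrogen, the changed group and a vinyl group made up of C2 and C3, with C3 as its terminal methylene.

A gap is called only where it is larger than 1.0 kcal/mol; each structure is the one optimised at B3LYP-D3(BJ)/def2-SVP, whatever the level of its energy; either member's barrier starts from the reactant at its lowest located minimum; every barrier below is an electronic energy in the gas phase.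

At B3LYP/def2-SVP, the cyanomethyl member has a barrier of 27.1 kcal/mol and the 2-furyl member one of 29.8 kcal/mol; between the two lies a gap of 2.7 kcal/mol, the cyanomethyl member being the lower.

The barriers at B3LYP-D3(BJ)/def2-SVP are 24.7 kcal/mol for the cyanomethyl member and 27.8 kcal/mol for the 2-furyl member: the cyanomethyl member has the lower barrier, by 3.1 kcal/mol.

The change from B3LYP/def2-SVP to B3LYP-D3(BJ)/def2-SVP moves the cyanomethyl member's barrier by -2.4 kcal/mol and the 2-furyl member's by -2.0 kcal/mol; the 2-furyl member's barrier less the cyanomethyl member's makes a gap of +2.7 kcal/mol before the change and of +3.1 kcal/mol after, a move of 0.4 kcal/mol.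

Among 130 counted pairs that 95 reactions of the class form, the sizes of the moves have these medians: 2.5 kcal/mol for a barrier, 0.6 kcal/mol for a gap; for eight of ten gaps the move is 1.1 kcal/mol or less; 90 of the pairs have a gap that is called at B3LYP/def2-SVP: at B3LYP-D3(BJ)/def2-SVP the order is kept in 83 of these, turned round in none and too close to call in 7; this pair is among those counted.

As for a further pair of this class, what the gap is at B3LYP/def2-SVP serves as the estimate at B3LYP-D3(BJ)/def2-SVP, and eight of ten stay within 1.1 kcal/mol of that; a single barrier is another matter: its median move, 2.5 kcal/mol, is at least twice the gap's, 0.6 kcal/mol; these numbers leave aside how near either level comes to the truth.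

Here the gap moves by 0.4 kcal/mol, which is within the allowance of 1.1 kcal/mol; the cyanomethyl member has the lower barrier at B3LYP/def2-SVP and at B3LYP-D3(BJ)/def2-SVP alike: the order holds.

How often such an estimate holds was counted on some computed cases of the class; for further cases it may hold less often.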